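The question: for the step `CC(NO)[CH:5](N)[CH2:3][NH2:8]>>[NH2+:8]=[CH-:3].CC(NO)[CH2:5]N`, how high is the barrier, how long are the changing bonds at the transition state, and what does that transition state look like?

A forecaster would have the structures, the bonds that change, the level and the medium before it, and would have no number of the calculation. The drawing itself gives this much. C5 bears an amino group and a carbon that holds a methyl group and a hydroxyamino group. C5 is also bonded to C3, and C3 bears H3 and the amino nitrogen N8. C3-H3 breaks, C5-C3 breaks and C5-H3 forms, so H3 moves from C3 to C5. C3 leaves with N8 as `[CH-:3]=[NH2+:8]`, which is drawn with a double bond between them, a formal plus on N8 and a formal minus on C3. The other product is `CC([CH2:5]N)NO`, in which C5 now bears the former H3.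

The forecaster reasoned that a hydrogen shift coupled to carbon-carbon cleavage should be costly. The forecaster argued that two strong bonds would break and that only one new carbon-hydrogen bond and one carbon-nitrogen pi bond would form. The forecaster judged the three-centre hydrogen transfer to be tight and poor in overlap. A barrier well above the reaction energy was therefore expected. The forecaster inferred that an endothermic step should have a transition state resembling the products. The forecaster pictured C5-C3 already stretched and C5-H3 nearly formed, with H3 bridging the two carbons. The transition state was thus expected to be late.

Now the calculation. What follows is electronic energy at B3LYP-D3(BJ)/def2-SVP in the gas phase wherever nothing else is named, with each barrier counted from the minimum at the reactant end of the path. The calculation gives a barrier of 74.9 kcal/mol in electronic energy above the minimum at the reactant end of the path at B3LYP-D3(BJ)/def2-SVP in the gas phase. The blind forecast of 75.0 kcal/mol for the barrier in electronic energy above the minimum at the reactant end of the path at B3LYP-D3(BJ)/def2-SVP in the gas phase came out 0.1 kcal/mol too high, which counts as a hit. The step also carries a reaction energy in electronic energy between the minima at the two ends of the path at B3LYP-D3(BJ)/def2-SVP in the gas phase that comes to 49.3 kcal/mol. The path has a single stage.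

Next come the distances. On the breaking carbon-carbon bond the path has C5-C3 measuring 1.54 Å at the reactant end of the path and C5-C3 measuring 2.42 Å at the transition state. The forecast of 2.15 Å for C5-C3 came out 0.27 Å too short. On the forming side the optimised structures have C5-H3 measuring 1.10 Å at the product end of the path and C5-H3 measuring 1.54 Å at the transition state. The forecast of 1.35 Å for C5-H3 came out 0.19 Å too short. The bond that H3 gives up has C3-H3 measuring 1.11 Å at the reactant end of the path and C3-H3 measuring 1.20 Å at the transition state. C3-H3 at the transition state, 1.20 Å, is shorter than C5-H3, 1.54 Å.

By bond order is meant the Wiberg bond order in the IAO basis, by charge the IAO charge. How far have the bonds come at the transition state? The saddle point has a bond order of 0.27 for C5-H3 at the transition state, a bond order of 0.67 for C3-H3 and a bond order of 0.45 for C5-C3. The carbon-nitrogen bond of the leaving fragment stands at a bond order of 1.41 for C3-N8. For the carbon that leaves with N8, the charge stands at -0.13 e on C3 at the reactant end of the path and -0.24 e on C3 at the transition state. For the carbon that takes up the hydrogen, it stands at -0.01 e on C5 at the reactant end of the path and -0.16 e on C5 at the transition state. The migrating hydrogen has 0.11 e on H3 at the reactant end of the path and 0.16 e on H3 at the transition state.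

In terms of progress, C5-H3 has made 28% of its change in bond order, and C3-H3 has made 29% of its change in bond order. C5-C3 has made 54% of its change in bond order. At the transition state, C5-C3 is further along than C5-H3, and at the transition state, C3-H3 is less advanced than C5-C3. On average the three forming and breaking bonds stand at 37% of their change in bond order at the transition state. As for the look of the saddle point, the blind forecast that the transition state would be late does not hold: this is an early transition state. On the same geometries the more reliable ωB97M-V/def2-TZVP gives this step a barrier of 82.2 kcal/mol.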